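`Clc1cccc(-c2ncccc2[CH:6]=[O:1])c1.[IrH+:5]<-1<-2<-3<-4<-5([N:3](CC[NH2:4]5)S(=O)(=O)c5ccc(cc5)C)<-[cH]5[cH]1[cH]4[cH-]2[cH]53`

I start with what sits next to the metal, Ir5, in this step: `Clc1cccc(-c2ncccc2[CH:6]=[O:1])c1.[IrH+:5]<-1<-2<-3<-4<-5([N:3](CC[NH2:4]5)S(=O)(=O)c5ccc(cc5)C)<-[cH]5[cH]1[cH]4[cH-]2[cH]53>>Clc1cccc(-c2ncccc2[CH2:6][OH:1])c1.[Ir+:5]1<-2<-3<-4<-5([N:3](CC[NH:4]1)S(=O)(c1ccc(cc1)C)=O)<-[cH]1[cH-]5[cH]4[cH]2[cH]13`. What holds on to Ir5 at the start? In the starting complex Ir5 carries cyclopentadienyl and a tosylated ethylenediamine. Ir5 also holds H5, and N4 holds H4. The source of both energies and geometries is the neural network potential OrbMol v2. The whole is neutral, as the charges drawn on the metal and on its ring cancel. The partner is an aldehyde. C6 sits on a pyridine ring, and a chlorophenyl group sits beside it on that ring. What happens here is the reduction of a carbonyl group by an iridium hydride and the amine bound beside it. In the drawing C6-H5 and O1-H4 form, and Ir5-H5 and N4-H4 break. At the start and at the end the two drawn molecules form a single complex.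

The forecaster was given the structures, the type of step, the method and a remark on the start, but no number. The forecaster reasoned that the anionic ring and N3 both fed electrons to the metal, which made the hydride rich in electrons, while N4-H4 was fairly acidic through its attachment to the metal. It took the aldehyde to be reduced outside the coordination sphere, with O1 accepting a hydrogen bond from N4-H4, which lined C6 up with H5. It pictured one concerted but uneven passage, with H5 moving to C6 first and H4 following late as O1 grew more basic. The aldehyde carbon looked unhindered and electrophilic, helped by the electron-poor pyridine ring, and the chlorophenyl group and the plain ring ligand added little crowding, so it settled on a low barrier. It judged the gain from the new carbon-hydrogen bond and the alcohol to be offset by the loss of the iridium-hydrogen bond, which left the step nearly thermoneutral and slightly downhill. For the saddle point it pictured an early structure, with the carbon-hydrogen distance still long and the metal-hydrogen distance stretched only a little.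

Now the energies. OrbMol v2 aims to copy ωB97M-V/def2-TZVPD, and a small network trained at this level on like steps corrected its electronic energies. Zero-point energy is missing from the electronic energies, while a hydrogen moves in this step. The measure is gas-phase electronic energy, from the starting form. The computation finds a saddle point 19.9 kcal/mol above the start. The start is one located arrangement of the partners, in one conformer, which need not be the lowest. The guess for the barrier, 8.0 kcal/mol, came out 11.9 kcal/mol too low. Counted from the start, the final form is 3.5 kcal/mol higher. For the end minus the start the guess stood at -1.0 kcal/mol, 4.5 kcal/mol too low. I also note 16.4 kcal/mol for the reverse step.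

Then the geometry. In the arrangement computed, the aromatic ring on C6 points away from the ring ligand of Ir5. Now I follow H5. At the saddle point C6-H5 is 1.21 Å, after the step 1.09 Å. The guess for C6-H5 at the saddle point, 1.58 Å, was 0.37 Å too long. Before the step Ir5-H5 is 1.59 Å, at the saddle point 1.96 Å. The guess of 1.73 Å for Ir5-H5 in the transition structure lay 0.23 Å too short. Now I follow H4. N4-H4 is 1.02 Å before the step and 1.16 Å at the transition state. O1-H4 is 0.98 Å after the step. The saddle-point length of O1-H4 is left out, as the method fixes it less well. Where does each hydrogen stand at the top? At the saddle point the hydride lies nearer to carbon than to the metal but still bridges both, and the proton is on the move. At the saddle point the angle Ir5-H5-C6 comes to 147°. What becomes of the carbonyl group? O1-C6 comes to 1.32 Å at the saddle point, against 1.21 Å before the step and 1.41 Å after the step. And the two nitrogens on the metal? Ir5-N4 is 2.14 Å before the step, 2.09 Å at the saddle point and 1.95 Å after the step. Ir5-N3 is 2.09 Å before the step, 2.04 Å at the transition state and 2.01 Å after the step.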